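`COB(OC)[C@@H:2]1[O:1][O:9][O:6][C@H:5]1C`

The bonds that have to break are C5-C2 and O9-O1, and no new pair of atoms becomes bonded, in the step `COB(OC)[C@@H:2]1[O:1][O:9][O:6][C@H:5]1C>>C/[CH:5]=[O+:6]\[O-:9].COB(OC)[CH:2]=[O:1]`. The step drawn here, read from left to right, is a cycloreversion of a primary ozonide to a carbonyl oxide and a carbonyl compound. The reactant `COB(OC)[C@@H:2]1[O:1][O:9][O:6][C@H:5]1C` is a five-membered ring of two carbons and three oxygens: C2 and C5 are joined directly, and the chain O1, O9, O6 links them through oxygen, with O1 on C2 and O6 on C5. C2 carries one hydrogen and a boron atom, and that boron bears two methoxy groups. C5 carries one hydrogen and a methyl group. Both ring carbons are drawn as stereocentres. Cutting C5-C2 and O9-O1 opens the ring into two separate molecules. In the carbonyl oxide `C/[CH:5]=[O+:6]\[O-:9]`, C5-O6 rises to a double bond, O6 bears the formal positive charge and the terminal O9 the formal negative charge; the methyl group and O9 are drawn cis across C5-O6. In the carbonyl compound `COB([CH:2]=[O:1])OC`, an aldehyde, O1-C2 rises to a double bond, and boron stands on the carbonyl carbon C2. Electronic energies in the gas phase, barriers from the reactant at its lowest located minimum; both levels on geometries from B3LYP-D3(BJ)/def2-SVP. The barrier of this step: 16.5 kcal/mol at B3LYP-D3(BJ)/def2-SVP; 17.0 kcal/mol at B3LYP-D3(BJ)/def2-TZVP; the move, +0.5 kcal/mol. Its class, 31 steps computed alike, has a median of +0.5 kcal/mol for that change, with eight of ten from -0.2 kcal/mol to +1.3 kcal/mol: this step lies inside that span. A small median move, +0.5 kcal/mol: the allowance is what to mind; what carries over to a next step computed alike is the barrier at B3LYP-D3(BJ)/def2-SVP plus the class's median, with an allowance of 0.8 kcal/mol, as an estimate of the barrier at B3LYP-D3(BJ)/def2-TZVP: it held in eight of ten or more of these steps. This step itself: 16.5 kcal/mol at B3LYP-D3(BJ)/def2-SVP against 17.0 kcal/mol at B3LYP-D3(BJ)/def2-TZVP, 0.5 kcal/mol apart; with the median added 17.0 kcal/mol, 0.0 kcal/mol apart: within the allowance. This step is one of the 31 steps counted.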